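Start with the drawing, class: `c1cc([C:9](=[CH:8]/[CH:2]=[CH2:4])/[CH:6]=[CH:1]\[CH3:11])co1>>c1cc([C:9](/[CH:8]=[CH:2]\[CH3:4])=[CH:6]/[CH:1]=[CH2:11])co1`. What sits on the reacting atoms? C11 is a methyl group on C1, and H11 is one of its hydrogens. C4 is a methylene end on C2. Between those two ends runs an open chain through C6, C9 and C8, and the middle carbon of that chain, C9, bears a furan ring. That ring has five atoms, one of them oxygen.

Which bonds must change? H11-C4 forms and H11-C11 breaks. Along the chain, the drawing swaps double and single bonds. C1-C6 drops to a single bond, C9-C8 drops to a single bond, and C2-C4 drops to a single bond. C11-C1 rises to a double bond, C6-C9 rises to a double bond, and C8-C2 rises to a double bond.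

As drawn, from left to right, this step is a [1,7]-sigmatropic hydrogen shift.

Now strip the labels. The left side is `C=C/C=C(\C=C/C)c1ccoc1` and the right side is `C=C/C=C(\C=C/C)c1ccoc1`: you are looking at one and the same string. What do you want to ask? How high is the saddle point between the two ends? Does that figure stay put when you change the level? Does a solvent move it? And what energy separates the ends? This one saddle point carries several numbers, and each answers its own question.

Now to energy, and one convention: barriers are counted from the reactant at its lowest located minimum; unless something else is named they are given in electronic energy, in the gas phase, at ωB97M-V/def2-TZVP//B3LYP-D3(BJ)/def2-SVP. How high is the saddle point, then? The calculation finds a 28.9 kcal/mol barrier in electronic energy above the reactant at its lowest located minimum at ωB97M-V/def2-TZVP//B3LYP-D3(BJ)/def2-SVP in the gas phase.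

What if you keep the geometries and change the level? With the saddle point and the minima on both sides kept as optimised at B3LYP-D3(BJ)/def2-SVP, the barrier in electronic energy above the reactant at its lowest located minimum in the gas phase comes to 21.7 kcal/mol at B3LYP-D3(BJ)/def2-SVP, 24.0 kcal/mol at B3LYP/6-31G(d), 26.7 kcal/mol at ωB97X-D/def2-TZVP and 28.9 kcal/mol at ωB97M-V/def2-TZVP.

Now measure against the level that produced the geometries. Going from B3LYP-D3(BJ)/def2-SVP to B3LYP/6-31G(d)//B3LYP-D3(BJ)/def2-SVP, in electronic energy in the gas phase, raises the barrier, counted from the reactant at its lowest located minimum, by 2.3 kcal/mol. On the same footing, going from B3LYP-D3(BJ)/def2-SVP to ωB97X-D/def2-TZVP//B3LYP-D3(BJ)/def2-SVP, in electronic energy in the gas phase, raises the barrier, counted from the reactant at its lowest located minimum, by 5.0 kcal/mol.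

And the solvent? Take one solvent and two continuum models. Going from the gas phase to a conductor-like polarizable continuum model of acetonitrile at B3LYP-D3(BJ)/def2-SVP, in electronic energy, moves the barrier, counted from the reactant at its lowest located minimum, by 0.3 kcal/mol, which counts as about the same. With the other model, going from the gas phase to the SMD (solvation model based on density) continuum model of acetonitrile at B3LYP-D3(BJ)/def2-SVP, in electronic energy, moves the barrier, counted from the reactant at its lowest located minimum, by 0.0 kcal/mol, which counts as about the same. Change the solvent and go through both models again. Going from the gas phase to a conductor-like polarizable continuum model of toluene at B3LYP-D3(BJ)/def2-SVP, in electronic energy, moves the barrier, counted from the reactant at its lowest located minimum, by 0.2 kcal/mol, which counts as about the same. With the other model once more, going from the gas phase to the SMD (solvation model based on density) continuum model of toluene at B3LYP-D3(BJ)/def2-SVP, in electronic energy, moves the barrier, counted from the reactant at its lowest located minimum, by 0.1 kcal/mol, which counts as about the same.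

Where does the step lead? The step has a reaction energy in electronic energy between the minima at the two ends of the path at B3LYP-D3(BJ)/def2-SVP in the gas phase that comes to 0.9 kcal/mol. It also has a reaction energy in electronic energy between the minima at the two ends of the path at ωB97M-V/def2-TZVP//B3LYP-D3(BJ)/def2-SVP in the gas phase that comes to 0.9 kcal/mol.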